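The bonds to be made and broken are read from the labelled reaction: `COc1ccc([C:9]#[N+:1][CH2-:7])cc1.O=C[CH:4]=[CH2:3]>>COc1ccc([C:9]2=[N:1][CH2:7][CH2:3][C@@H:4]2C=O)cc1`. As drawn, from left to right, this step is a 1,3-dipolar cycloaddition of a nitrile ylide to an alkene. Two bonds have to be made, C9-C4 and C7-C3, and none has to be broken. The C4-C3 double bond of the second molecule drops to a single bond. The first molecule has a chain of three heavy atoms, C9, N1 and C7. C9 carries a benzene ring, and that ring bears a methoxy group in the position para to C9. C9 has no hydrogen and is joined to N1 by a triple bond. N1 stands in the middle of the chain with the formal positive charge. C7 is a methylene end with two hydrogens and the formal negative charge, and it bears no other substituent. The second molecule offers two reacting carbons. C3 is a terminal methylene with two hydrogens. C4 has one hydrogen and an aldehyde group, and no bond of that group stands among those that change. The pairing links the two substituted carbons, C9 and C4, and the two methylene carbons, C7 and C3. New in the product is a five-membered ring of C9, N1, C7, C3 and C4, in which both formal charges are gone and a carbon-nitrogen double bond stands at C9. C9 keeps the methoxy-bearing benzene ring, and C4 is now a stereocentre that bears the aldehyde group and one hydrogen, with the configuration as drawn. Barriers from the complex of the two partners, in electronic energy, in the gas phase, on geometries optimised at B3LYP-D3(BJ)/def2-SVP. Counted from the separated molecules this step's barrier at B3LYP-D3(BJ)/def2-SVP is negative, -7.0 kcal/mol: the two first bind to a complex 8.5 kcal/mol below them, and the saddle point still lies below where they started; so the barriers here count from that complex. One caution: in a basis of this size each partner borrows the other's basis functions once the two are close, which lowers the complex and the transition state by a few kcal/mol against the separated molecules (basis-set superposition). This step's barrier is 1.5 kcal/mol at B3LYP-D3(BJ)/def2-SVP and 1.8 kcal/mol at B3LYP-D3(BJ)/def2-TZVP: it moves by +0.3 kcal/mol. Over 193 steps of the class, computed alike, that change has a median of +0.3 kcal/mol; its middle eight tenths run from -0.3 kcal/mol to +0.7 kcal/mol: this step lies inside that span. The class's median move, +0.3 kcal/mol, is small: what counts on a next step of this class computed alike is the allowance: the barrier at B3LYP-D3(BJ)/def2-SVP with the median added came within 0.6 kcal/mol of the barrier at B3LYP-D3(BJ)/def2-TZVP in eight of ten or more of these steps. For this step too the sum came within the allowance: 1.8 kcal/mol, 0.0 kcal/mol from its barrier at B3LYP-D3(BJ)/def2-TZVP; with nothing added the two barriers lie 0.3 kcal/mol apart; this step is one of the 193 steps counted.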